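The bonds to be made and broken today all belong to this reaction: `c1cncc([C:8]2=[CH:3][CH2:2][CH2:4]2)c1>>c1cncc([C:8]([CH:3]=[CH2:2])=[CH2:4])c1`. What has to break? C4-C2, the single bond between the two methylene carbons of the ring. What has to be made? Look closely and you will see that no two atoms that were apart end up joined, so the making here is a matter of bond order: C4-C8 rises to a double bond and C3-C2 rises to a double bond, while C8-C3 drops to a single bond.

Now take the structures in turn, and keep your pencil on them. The reactant is a cyclobutene, a ring of four carbons, and it carries a pyridine ring as its substituent. Walk round the small ring and you meet C8, C3, C2 and C4, then C8 again. C8 bears the pyridine ring and has its double bond to C3; C3 bears one hydrogen; C2 and C4 are methylene carbons. Where does the pyridine ring attach? At a carbon with one further carbon between it and the ring nitrogen.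

What do you get on the right? An open chain, C4, C8, C3, C2, with double bonds at both ends: a diene. C2 and C4 are now its two methylene ends, and C8 is an inner carbon that still bears the pyridine ring. Does any hydrogen change its carbon? None does. Do the bonds of the pyridine ring change? None of them changes as drawn. So one molecule goes in, one molecule comes out with the same atoms, and the small ring has opened.

How high is the barrier to this ring opening? Each number in a solvent rests on single points at the gas-phase geometries, in electronic energy at B3LYP-D3(BJ)/def2-SVP, and is set against the gas phase; the barrier is counted from the minimum at the reactant end of the path; up to 0.5 kcal/mol counts as about the same. For this ring opening the calculation finds a barrier of 35.3 kcal/mol in the gas phase. In acetonitrile the conductor-like model lowers the barrier by 0.1 kcal/mol and SMD raises it by 0.9 kcal/mol: the first counts as about the same as in the gas phase. In toluene the conductor-like model leaves the barrier unchanged to the tenth of a kcal/mol and SMD raises it by 1.1 kcal/mol: the first counts as about the same as in the gas phase. In the conductor-like model the barrier comes out about the same in acetonitrile and in toluene: 0.1 kcal/mol apart. The charges are IAO charges. The labelled atoms are C2, C3, C4 and C8, the carbons of the small ring as drawn in the reactant: C4-C2 breaks, C4-C8 and C3-C2 rise to double bonds, and C8-C3 drops to a single bond. At the transition state the labelled atoms bear about as much charge, signs aside, as at the reactant end of the path. Of every 100 steps computed alike whose labelled atoms bear about as much charge, signs aside, at the transition state, acetonitrile in the conductor-like model lowers the barrier in 48, leaves it about the same in 35 and raises it in 17: this step is one of the 35 with about the same barrier; in SMD acetonitrile raises this step's barrier.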